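`C[C-:9]=[N+:5]=[C:7](C)[CH2:6][CH3:2]`

C2-C9 has to be made and C2-C6 has to be broken: can you find both bonds in this drawing, `C[C-:9]=[N+:5]=[C:7](C)[CH2:6][CH3:2]>>C[C:9](=[N:5][C:7](C)=[CH2:6])[CH3:2]`? Sorted by what happens to the bonds, this step stands with steps that start from one molecule, from a public data set, recomputed alike, in which likewise a carbon-carbon bond forms, a carbon-carbon bond breaks, a carbon-carbon single bond becomes a double bond and a carbon-nitrogen double bond becomes a single bond. The class takes in which changing bonds share an atom and leaves out all else in a structure; in size the members go up to 9 non-hydrogen atoms.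

Start with the reactant, `C[C-:9]=[N+:5]=[C:7](C)[CH2:6][CH3:2]`, and walk along it with me. You meet seven non-hydrogen atoms in an open chain with one methyl branch. C9 carries a methyl group and a formal negative charge, and a double bond ties it to N5. N5 carries a formal positive charge and a second double bond, this one to C7. C7 bears a methyl group and an ethyl group; the methylene carbon of that ethyl group is C6, and its methyl carbon is C2. What happens to C2? It is a methyl carbon that leaves C6 and ends up on C9. And the bonds at C7? C7-C6 rises to a double bond, and C7-N5 drops to a single bond. What is new in the product, `[CH2:6]=[C:7](C)[N:5]=[C:9](C)[CH3:2]`? C9 now bears two methyl groups, C2 among them, C6 is a methylene end, and C9 and N5 are neutral as drawn.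

Electronic energies in the gas phase, barriers from the minimum at the reactant end of the path; both levels on geometries from B3LYP-D3(BJ)/def2-SVP. This step's barrier is 61.2 kcal/mol at B3LYP/def2-SVP and 59.8 kcal/mol at B3LYP-D3(BJ)/def2-SVP: it moves by -1.4 kcal/mol. Over 38 steps of the class, computed alike, that change has a median of -1.3 kcal/mol; its middle eight tenths run from -2.1 kcal/mol to -0.4 kcal/mol: this step lies inside that span. For a next step computed alike expect the barrier at B3LYP-D3(BJ)/def2-SVP within 0.9 kcal/mol of its barrier at B3LYP/def2-SVP plus the class's median: eight of ten or more of the counted steps lay inside. Taken as it is, this step's barrier at B3LYP/def2-SVP misses the one at B3LYP-D3(BJ)/def2-SVP by 1.4 kcal/mol; the sum with the median, 59.9 kcal/mol, is 0.1 kcal/mol off, within the allowance. This step is one of the 38 steps counted.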